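In the reaction as drawn, `c1ccc([N-:2][N+:5]#[CH:1])cc1.O=[N+]([O-])[CH:8]=[CH2:6]>>O=[N+]([O-])[C@@H:8]1[CH:1]=[N:5][N:2](c2ccccc2)[CH2:6]1`, a phenyl group sits on N2 of the first reactant and a nitro group on C8 of the second. The step drawn here, read from left to right, is a 1,3-dipolar cycloaddition of a nitrile imine to an alkene. The nitrile imine `[CH:1]#[N+:5][N-:2]c1ccccc1` is an open chain of three heavy atoms: C1 carries one hydrogen and is triply bonded to N5, N5 bears a formal positive charge, and N2 bears a formal negative charge. The alkene `[CH2:6]=[CH:8][N+](=O)[O-]` has its double bond between C8 and C6; C8 also carries one hydrogen, and C6 is a methylene end. The product `O=[N+]([O-])[C@@H:8]1[CH:1]=[N:5][N:2](c2ccccc2)[CH2:6]1` is a single molecule in which C1, N5, N2, C6 and C8 make up a five-membered ring, and every atom of both reactants stands in it. Two bonds form: C1-C8 joins the carbon end of the nitrile imine to the nitro-bearing carbon, and N2-C6 joins the nitrogen end to the methylene end. C8-C6 drops to a single bond. C1-N5, drawn triple on the reactant side, is drawn double on the product side. The formal charges on N5 and N2 are gone from the drawing of the product. C8 is a stereocentre in the product, drawn as one configuration.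

The class is one in which two molecules become one; both reaction energies are differences between the separate, relaxed molecules of the two sides, product side less reactant side; geometries, harmonic frequencies and energies are all computed at B3LYP-D3(BJ)/def2-SVP in the gas phase; 298.15 K, every species an ideal gas at 1 atm. The correction of this step is +18.1 kcal/mol: its reaction energy is -65.0 kcal/mol in electronic energy and -46.9 kcal/mol in free energy. The entropy term alone comes to +13.8 kcal/mol: the product is one molecule where two moved and turned freely, and that motion is now vibration; the rest of the correction, +4.3 kcal/mol, is zero-point energy and thermal enthalpy. For the 22,021 computed steps of whatever class in which two molecules become one, the largest with 28 non-hydrogen atoms, +18.1 kcal/mol is the median correction, and from +16.1 kcal/mol to +19.7 kcal/mol lie four in five; for a step whose class is not counted, that gives: electronic reaction energy plus 18.1 kcal/mol, margin 2.0 kcal/mol. That count is mostly of cycloadditions, though, and a whole class of any kind can lie outside its margin, often at about 15 kcal/mol. The 324 steps counted for this class have their median correction at +19.0 kcal/mol, and four in five of the corrections lie between +18.1 kcal/mol and +20.4 kcal/mol; this step lies at the lower end of that range. For a further step of the class: add 19.0 kcal/mol to its electronic reaction energy to obtain the one in free energy; margin 1.4 kcal/mol, as far as that range reaches from the median; both margins are on the correction between the two kinds of energy, neither on the level's own error. On this step the rule by the count of molecules gives -46.9 kcal/mol, which is the computed value to the tenth. By the class's rule the estimate is -65.0 kcal/mol plus 19.0 kcal/mol, or -46.0 kcal/mol: a gap of 0.9 kcal/mol to the computed -46.9 kcal/mol, inside that rule's margin of 1.4 kcal/mol; of the two the rule by the count of molecules lands nearer.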